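`n1([C@H]2O[C@@H](CO)OC2)c(n[c:2]([NH:7][C:6]([CH:4]2CC2)=[O:1])[cH:5]c1)=O`

We start at C6-N7, the bond that joins a carbonyl carbon to an amide nitrogen, and we draw the whole molecule around it: `n1([C@H]2O[C@@H](CO)OC2)c(n[c:2]([NH:7][C:6]([CH:4]2CC2)=[O:1])[cH:5]c1)=O`. The step is a turn around the bond from carbon to nitrogen of an N-aryl amide. On the carbon end of that bond sit O1 and C4, and C4 belongs to a cyclopropane ring. On the nitrogen end sit H7 and C2, and C2 belongs to a pyrimidinone ring, with C5 on one flank and a bare ring nitrogen on the other. Both geometries and energies were obtained with a neural network potential, OrbMol v2. Across the ring from C2, a second ring nitrogen carries a dioxolane with a hydroxymethyl group, and we set that part aside for now.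

The drawing leaves several things open. Which neighbour faces O1 at each end of the turn, and how far do the torsions swing? Does C6-N7 stretch as the amide turns? Do the other bonds at C6 respond? Does N7 stay planar or pucker? Does the pyrimidinone ring hold its place, or does it rotate about N7-C2? And what does the trip cost?

We take the torsions first. The side of O1 is held by C2 in the starting form and by H7 in the final form. In the starting form the torsion angle O1-C6-N7-H7 is about 180°, at the top of the barrier 77°, in the final form about 15°. At the top of the barrier the torsion angle O1-C6-N7-C2 comes to -73°; it is about 0° in the starting form and about -165° in the final form. At the top of the barrier C2 and H7 straddle the carbonyl plane and lean toward O1.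

Now we read the bonds at C6. C6-N7 stands at 1.45 Å at the top of the barrier, against 1.38 Å in the starting form and 1.39 Å in the final form. C6-O1 is 1.21 Å in the starting form, 1.20 Å at the top of the barrier and 1.21 Å in the final form. At the top of the barrier C6-C4 is 1.48 Å; it is 1.49 Å in the starting form and 1.49 Å in the final form.

Then we move to the nitrogen and its ring. The total of the bond angles around N7 is 360° in the starting form, about 355° at the top of the barrier and 360° in the final form. The twist about N7-C2 (zero when flat) is about 0° in the starting form, about 20° at the top of the barrier and about 20° in the final form.

OrbMol v2 mimics ωB97M-V/def2-TZVPD. With the shapes on the board, we write the energies beside them. The measure is gas-phase electronic energy, from the first minimum. The turn takes a climb of 14.4 kcal/mol to the saddle point. The path was followed from one initial conformer. Counted from the start, the final form is 5.2 kcal/mol higher. From the final form we then read a return barrier of 9.2 kcal/mol. Just one of the two paths over the top was followed.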